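Across `Br[C:6]#[N+:5][O-:3].FC(F)[C:4](C(F)(F)F)=[O:7]>>FC(F)[C@@:4]1(C(F)(F)F)[O:3][N:5]=[C:6](Br)[O:7]1`, the bonds to be made are C6-O7 and O3-C4, and the multiple bonds C6-N5 and O7-C4 each give up one bond as drawn.

The step drawn here, read from left to right, is a 1,3-dipolar cycloaddition of a nitrile oxide to a carbonyl group.

The left side holds two molecules. The nitrile oxide `[O-:3][N+:5]#[C:6]Br` is drawn with a triple bond C6-N5, a formal positive charge on N5 and a formal negative charge on O3, and its carbon C6 carries a bromine atom. The other molecule, `[O:7]=[C:4](C(F)F)C(F)(F)F`, is a ketone: its carbonyl carbon C4 is double-bonded to O7 and carries a trifluoromethyl group and a difluoromethyl group. The right side holds one molecule, `FC(F)[C@@:4]1(C(F)(F)F)[O:3][N:5]=[C:6](Br)[O:7]1`, which has a ring of five atoms and no formal charges. The new bond C6-O7 joins the carbon end of the nitrile oxide to the carbonyl oxygen. The new bond O3-C4 joins the oxide oxygen to the carbonyl carbon. O7-C4 drops to a single bond, and C6-N5 is a double bond in the product. C4 is a stereocentre in the product, drawn as one configuration, and the two fluorinated groups stand on this ring carbon.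

Both reaction energies are taken between the separate, relaxed molecules of the two sides, the reactant side's energy being taken off the product side's; everything here is at B3LYP-D3(BJ)/def2-SVP in the gas phase, the geometries and harmonic frequencies too; the class is one in which two molecules become one. In electronic energy the reaction energy is -41.5 kcal/mol, with zero-point energy -38.5 kcal/mol: this step's correction comes to +3.0 kcal/mol. The correction is a change in zero-point energy, the energy that every vibration keeps even at absolute zero: two molecules end as one, so free motion has turned into further vibrations, and the product side holds more zero-point energy. Taking every class together, over 22,029 computed steps in which two molecules become one, none larger than 28 non-hydrogen atoms, the correction has a median of +4.5 kcal/mol, and four in five lie between +3.4 kcal/mol and +5.6 kcal/mol; a step of an unknown class can go by this: add 4.5 kcal/mol to its electronic reaction energy, give or take 1.1 kcal/mol. That count is mostly of cycloadditions, though, and a whole class of any kind can lie outside its margin. +3.8 kcal/mol is the median correction of 73 counted steps of this one class; four in five of them lie from +3.1 kcal/mol to +4.8 kcal/mol; this step's own correction lies under that range. With the class known, add 3.8 kcal/mol to a further step's electronic reaction energy to get the one with zero-point energy, with a margin of 1.0 kcal/mol (how far that range reaches from its median); neither margin says how accurate a reaction energy is at this level: each measures the spread of the correction. Worked on this step, the rule by the count of molecules gives -37.0 kcal/mol; computed: -38.5 kcal/mol; 1.5 kcal/mol apart, outside the count's margin of 1.1 kcal/mol. The class's rule on this step: -41.5 kcal/mol plus 3.8 kcal/mol gives -37.7 kcal/mol, 0.8 kcal/mol from the computed -38.5 kcal/mol, inside the class's margin of 1.0 kcal/mol; the nearer estimate is the class's; since the class's margin is the longer side of the class's range, a step beyond the end nearer the median can still lie inside that margin. With the geometries unchanged, a better level, ωB97M-V/def2-TZVP, gives this step an electronic reaction energy of -49.5 kcal/mol.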